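Look at this step with me: `FC(CO[C@@]([O-:5])([NH+:3]1CCCC1)C1=C(CCCC1)NC(/C=C/c1c2ncccc2ccc1)=O)(F)F.[c:2]1(=[O:9])[nH:6]cccc1>>[OH:5][C@](C1=C(NC(=O)/C=C/c2c3c(cccn3)ccc2)CCCC1)(OCC(F)(F)F)[N:3]1CCCC1.[OH:9][c:2]1cccc[n:6]1`.

The forecaster pictured the pyridone working at both ends at once. It reasoned that only light atoms would need to move, with little reorganisation of the heavy atoms. What should the gas phase do to this reactant? The forecaster reasoned that charges on atoms bonded to the same carbon would be very costly in the gas phase. It concluded that the step should run strongly downhill.

Which proton should move first? The forecaster argued, probably mistakenly, that the bare alkoxide at O5 would be a much stronger base than the pyridone anion (with the positive N3 on the same carbon, O5 is probably the weaker base). It thought the trifluoroethoxy group would temper that basicity only somewhat. O9 was thought to be a modest base until N6 had lost its proton. The forecaster expected a concerted but clearly asynchronous transfer, with H6 moving first. It expected the ring to be basic enough then to strip H3 from N3.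

What should the transition state look like? H6 should lie past the midpoint and closer to O5. The N6-H6 bond should be substantially stretched, and the O5-H6 bond should be only slightly longer than a normal hydroxyl bond.

How high should the barrier be? The forecaster expected a small barrier because the step should be strongly exergonic and the ring geometry preorganised. Protons moving between electronegative atoms should help as well. Loss of zero-point energy in the transferring modes should lower the barrier further on the free-energy scale.

Now turn to what the drawing plainly shows. On the left, N3 carries H3 and a formal plus charge, and O5 carries a formal minus charge. H6 is bonded to N6 of the pyridone. O5-H6 and H3-O9 form, while N3-H3 and N6-H6 break.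

The change drawn is a proton relay via 2-pyridone that turns a zwitterionic tetrahedral adduct into the neutral one. Coordinates and energies were obtained with the neural network potential OrbMol v2. The measure is gas-phase free energy (298 K, 1 atm, low modes treated after Grimme), from the reactant-side minimum; in that minimum the molecules form a single complex.

What about the energy balance of the step? The calculation shows a 0.0 kcal/mol reaction energy from the first minimum to the last, with the products still together as one complex. At this level and between these minima, the guess that the step would run strongly downhill does not hold. And how high is the barrier? Here you get a barrier of 3.7 kcal/mol. The blind guess of 4.0 kcal/mol for the barrier lies 0.3 kcal/mol over the calculated value. The start is one located arrangement of the partners, in one conformer, which need not be the lowest.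

Now for the geometry. The bond orders are Wiberg values, by GFN2-xTB. Take H3 on the N3 side. In the reactant you find N3-H3 at 1.04 Å at the path's reactant end. The computed saddle point shows N3-H3 of length 1.10 Å at the saddle point and a bond order of 0.69 for N3-H3.

What does the oxygen end of that proton look like? The transition state shows H3-O9 of length 1.49 Å in the transition structure and a bond order of 0.19 for H3-O9. In the product you read H3-O9 at 1.00 Å at the product end. Stay with the ring for a moment: the computed transition state carries a bond order of 1.41 for O9-C2 at the saddle point.

The next question is H6. In the reactant you see N6-H6 at 1.04 Å at the reactant end. At the saddle point the computation gives a bond order of 0.36 for N6-H6 at the saddle point and N6-H6 at 1.36 Å at the transition state. The guess of 1.38 Å for N6-H6 is 0.02 Å longer than the calculated value. Set that beside the N3 side: N6-H6 in the transition state, 1.36 Å, is longer than N3-H3, 1.10 Å.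

That leaves O5, the oxygen that receives H6. In the product you have O5-H6 of length 0.99 Å in the path's last minimum. The computed transition state holds a bond order of 0.50 for O5-H6 at the saddle point and O5-H6 at 1.15 Å at the transition state. The guess of 1.13 Å for O5-H6 is 0.02 Å shorter than the calculated value. The potential imitates ωB97M-V in def2-TZVPD. A correction fitted to DFT on similar steps lowered the energy of the saddle point by three tenths of a kcal/mol. Not drawn is a hydrogen bond at all three points, from a hydrogen on nitrogen of the substrate to O5.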